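A: The bonds to make and break all stand in `C[C:9]1=[CH:1][C:5](=O)[C@:8]1(C)C(F)(F)F>>C/[C:9]([CH:1]=[C:5]=O)=[C:8](\C)C(F)(F)F`. C5-C8 breaks, and that is the one sigma bond lost. No pair of atoms that starts unbonded ends up bonded.

B: So the carbon skeleton stays whole?

A: Yes, and it changes shape as drawn. The reactant is a cyclobutenone, a four-membered ring with one carbonyl group. Its corners are C9, C1, C5 and C8. Cutting the side between C5 and C8 leaves an open chain that runs C8, C9, C1, C5, with the oxygen at the end on C5.

B: What does the valence count then ask of the other bonds?

A: C1-C9 is the ring double bond as drawn, and it drops to a single bond. C5-C1 rises to a double bond, so C5 ends with two double bonds, one to C1 and one to its oxygen: the product is a ketene. C9-C8 rises to a double bond.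

B: Where do the substituents stand?

A: C9 carries a methyl group on both sides of the arrow. C8 carries a methyl group and a trifluoromethyl group, and in the reactant it is a stereocentre as drawn. In the product C8 is one end of a double bond, and the drawing places its methyl group cis to the methyl group on C9, with the trifluoromethyl group cis to C1.

B: Does any hydrogen change its place?

A: None does. C1 keeps its one hydrogen, and each methyl group stays on its carbon.

B: One molecule goes in and one comes out. How high is the pass from the ring to the open chain?

A: No structure was relaxed in a solvent: each number there rests on single points at the gas-phase geometries and is set against the gas phase; energies are electronic, at B3LYP-D3(BJ)/def2-SVP, the barrier counted from the minimum at the reactant end of the path; 0.5 kcal/mol or less counts as about the same. For the breaking of C5-C8 the calculation gives a barrier of 27.5 kcal/mol in the gas phase.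

B: With the conductor-like model, acetonitrile raises the barrier by 1.0 kcal/mol; toluene raises it by 0.5 kcal/mol: the second counts as about the same as in the gas phase.

A: With SMD, acetonitrile raises the barrier by 0.9 kcal/mol; toluene raises it by 0.6 kcal/mol.

B: Which of the two continuum models is used, the conductor-like one or SMD, moves the barrier by no more than 0.5 kcal/mol for either solvent.

A: In the product C5 is bonded to C1 and to the oxygen alone.

B: By charge is meant the IAO charge.

A: The labelled atoms are the ring carbons as drawn: C1 with its hydrogen, C5 with the carbonyl oxygen, C8 with the methyl and trifluoromethyl groups, and C9 with its methyl group; at them C5-C8 breaks, C5-C1 rises to a double bond, C9-C8 rises to a double bond and C1-C9 drops to a single bond. At the transition state the labelled atoms bear 0.18 e more charge, signs aside, than at the reactant end of the path. In every 100 steps computed alike whose labelled atoms bear over 0.10 e more charge, signs aside, at the transition state, acetonitrile in the conductor-like model lowers the barrier in 64, raises it in 16 and leaves it about the same in 20: this step belongs to the 16 with the higher barrier; in SMD acetonitrile raises this step's barrier.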